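As drawn, the ketene `C[C:5](F)=[C:3]=O` carries a methyl group and a fluorine on its terminal carbon C5, while the central carbon C3 bears only the cumulated carbonyl oxygen. Its partner is cyclobutene, `C1C[CH:2]=[CH:9]1`, whose alkene carbons C2 and C9 each carry one hydrogen and one ring methylene. In the product `C[C@@:5]1(F)[C:3](=O)[C@@H:9]2CC[C@H:2]12` the bonds C5-C2 and C3-C9 are new, so a cyclobutanone ring is closed and shares one edge with the four-membered ring already present.

From these structures the forecaster reasoned that the fluorine should make the ketene a keener electrophile and thereby ease the approach. The methyl group was expected to stand little in the way. The forecaster judged cyclobutene to be an unactivated alkene of somewhat raised reactivity, and it concluded that the climb should be that of a ketene meeting a moderately reactive alkene. For the reaction energy the forecaster argued that exchanging two pi bonds for two sigma bonds should release energy, but that the newly fused bicycle would take back part of the release.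

A convention is needed at this point: unless something else is named, an energy here is an electronic energy at ωB97M-V/def2-TZVP on geometries from B3LYP-D3(BJ)/def2-SVP in the gas phase, and a barrier is counted from the separated molecules. For this saddle point the calculation gives a 14.3 kcal/mol barrier in electronic energy above the separated molecules at ωB97M-V/def2-TZVP//B3LYP-D3(BJ)/def2-SVP in the gas phase. On the height of the climb, the blind forecast of 27.0 kcal/mol for the barrier in electronic energy above the separated molecules at ωB97M-V/def2-TZVP//B3LYP-D3(BJ)/def2-SVP in the gas phase was 12.7 kcal/mol too high. The blind forecast of -32.0 kcal/mol for the reaction energy in electronic energy between the separate, relaxed molecules of the two sides at ωB97M-V/def2-TZVP//B3LYP-D3(BJ)/def2-SVP in the gas phase was 15.7 kcal/mol too high.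

The same saddle point can be quoted in other kinds of energy. With the vibrational ground state included, going from electronic energy to electronic energy with zero-point energy at B3LYP-D3(BJ)/def2-SVP in the gas phase raises the barrier, counted from the separated molecules, by 1.1 kcal/mol. For the thermal correction, going from electronic energy to enthalpy at B3LYP-D3(BJ)/def2-SVP in the gas phase moves the barrier, counted from the separated molecules, by 0.3 kcal/mol, which counts as about the same. The next kind is the free energy, where going from electronic energy to free energy (harmonic, 1 atm) at B3LYP-D3(BJ)/def2-SVP in the gas phase raises the barrier, counted from the separated molecules, by 13.6 kcal/mol.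

The level can be varied as well, on unchanged geometries: keeping the structures of the saddle point and of the minima on both sides as B3LYP-D3(BJ)/def2-SVP gave them, the barrier in electronic energy above the separated molecules in the gas phase is 8.0 kcal/mol at B3LYP-D3(BJ)/def2-SVP, 13.4 kcal/mol at M06-2X/def2-TZVP, 8.5 kcal/mol at PBE0-D3(BJ)/def2-TZVP, 11.1 kcal/mol at ωB97X-D/def2-SVP and 14.3 kcal/mol at ωB97M-V/def2-TZVP. Against the geometry's own level, in electronic energy in the gas phase, the change from B3LYP-D3(BJ)/def2-SVP to M06-2X/def2-TZVP//B3LYP-D3(BJ)/def2-SVP raises the barrier, counted from the separated molecules, by 5.3 kcal/mol.

There remains the reference concentration of a free energy. The standard state used for dissolved species refers every molecule to a concentration of one mole per litre in place of the pressure of one atmosphere used for gases. With that reference, and with the low modes treated after Grimme, the computed value is a 26.1 kcal/mol barrier in free energy (low modes after Grimme, 1 M) above the separated molecules at ωB97M-V/def2-TZVP//B3LYP-D3(BJ)/def2-SVP in the gas phase.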